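`C(c1c(C)n[c:4]([C:2]([N:7]2[CH2:6]C[C@@H](N)[CH2:1]2)=[O:3])[cH:5]c1-c1ccc(OC)cc1)N`

The part that moves is the C2-N7 bond, which ties a carbonyl carbon to the nitrogen of a saturated five-membered ring: `C(c1c(C)n[c:4]([C:2]([N:7]2[CH2:6]C[C@@H](N)[CH2:1]2)=[O:3])[cH:5]c1-c1ccc(OC)cc1)N`. No bond forms or breaks: this is a rotation around the carbon-nitrogen bond in a tertiary amide. That ring carries an amino group on the carbon next to C1, and C6 is the other carbon bonded to N7. OrbMol v2 (a neural network potential) produced both geometries and energies. On the far side of the carbonyl, C2 is bonded to C4 of a pyridine, flanked by the ring nitrogen and by C5, and that pyridine also bears a methyl group, an aminomethyl group and a methoxyphenyl group.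

The forecaster read the axis as an amide bond with partial double-bond character, its nitrogen held in a saturated five-membered ring, and judged that such ring nitrogens stay nearly planar and conjugate well, which argued for a fairly high barrier. Against that it weighed the pyridine at C4, which competes weakly for the carbonyl and forces some twist in the ground state, as the ring hydrogen at C5 or the ring nitrogen meets the methylene on N7. That strain lifts the start relative to the saddle point, and so it placed the barrier below that of a simple aliphatic amide, with nothing in the gas phase to favour the polar planar form. At the saddle point it pictured the ring at N7 standing roughly perpendicular to the carbonyl plane, with N7 pyramidal and its lone pair no longer feeding C2, and it concluded that the axis would stretch markedly. It then noted that the two end states differ only in where the ring amino group lies, since that group sits next to C1 and not next to C6. With C1 on the oxygen side at the start, the amino group could donate a weak hydrogen bond to O3, whereas at the end it could reach the pyridine nitrogen only less comfortably. The forecaster therefore put the end slightly above the start.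

Gas-phase electronic energy is meant, counted from the starting form, unless said otherwise. The calculation returns a barrier of 17.7 kcal/mol in electronic energy. The path was traced from a single initial conformer. Thermal corrections give a free energy barrier of 17.3 kcal/mol at 298 K (Grimme's treatment of low modes). On the barrier in electronic energy the forecaster offered 15.0 kcal/mol, which is 2.7 kcal/mol too low. The profile also holds a barrier of 16.7 kcal/mol in electronic energy for the way back. The potential was built to copy ωB97M-V in def2-TZVPD.

The geometry begins at the axis. At the saddle point C2-N7 measures 1.42 Å; it is 1.35 Å in the first minimum and 1.35 Å in the second minimum. The guess for the axis at the transition state, 1.45 Å, proved 0.03 Å too long. The angle sum at N7 reads about 330° in the transition structure, against 358° in the first minimum and 359° in the second minimum. At the transition state both groups on N7 lean toward O3, one on each face of the carbonyl plane. C2-O3 passes from 1.22 Å in the first minimum to 1.21 Å at the transition state and to 1.22 Å in the second minimum. C2-C4 runs from 1.51 Å in the first minimum to 1.50 Å at the saddle point and to 1.51 Å in the second minimum. The group joined through C4-C2 turns as well. The tilt about C4-C2, counted from flat, moves from about 35° through about 5° at the saddle to about 35°.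

The torsions follow the turn itself. The torsion angle O3-C2-N7-C6 goes from about 165° through 60° in the transition structure to about 0°. In the first minimum the torsion O3-C2-N7-C1 is about 0°, at the transition state -60°, in the second minimum about -170°. C1 and C6 trade places: C1 is on the side of O3 in the first minimum, C6 in the second minimum.

The energies of the end states complete the account. The step ends 1.0 kcal/mol above its start in electronic energy. The free energy of the step at 298 K comes to 0.9 kcal/mol. The guess for end minus start in electronic energy, 0.7 kcal/mol, lay 0.3 kcal/mol too low. Just one of the two paths over the top was calculated.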